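Put yourself in the forecaster's seat. It could see the two structures, the bonds that change, the level and the medium, and the calculation's numbers stayed hidden from it. So what exactly was on the table?

Here is the step as drawn: `C[C:6]#[N+:1][CH2-:3].C1C[CH:5]=[CH:4]O1>>C[C:6]1=[N:1][CH2:3][C@@H:5]2CCO[C@H:4]12`.

As drawn, from left to right, this step is a 1,3-dipolar cycloaddition of a nitrile ylide to an alkene.

Partner A is `[CH2-:3][N+:1]#[C:6]C`, which bears N1, C3 and C6, and partner B is `[CH:5]1=[CH:4]OCC1`, which bears C4 and C5.

Now read the drawing with me. In partner A, C3 is a methylene end with a formal negative charge. It is joined to N1, which has a formal positive charge and a triple bond to C6, and C6 bears a methyl group. In partner B, a double bond joins C4 and C5 inside the ring, and C4 bears the ring oxygen. Which bonds form? Two of them, C6-C4 and C3-C5. The drawn double bond C4-C5 drops to a single bond, and a double bond joins C6 and N1 in the product. The new ring runs through C6, N1, C3, C5 and C4, and it shares the C4-C5 edge with the ring of partner B.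

What did the forecaster make of all this? It reasoned that partner A is a very reactive dipole with carbene-like character at C6. It reasoned that the oxygen lone pair should make C5 the electron-richer alkene carbon and C4 the electron-poorer one. The forecaster expected C6 to act as the electrophilic end toward C4, which is probably mistaken, since an electrophile would favour C5 and the carbene-like carbon of a nitrile ylide is usually its nucleophilic end. In the forecaster's view, C6-C4 should therefore be the shorter distance at the transition state and C3-C5 the longer one. And the height of the pass? The forecaster judged that two electron-rich partners are a poor pairing and that this should push the barrier up somewhat. It reasoned that the reactivity of the dipole should hold the barrier down again. The methyl group on C6 was expected to add only slight resistance. The forecaster expected long forming bonds and a transition state that resembles the reactants, that is, an early one.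

Now open the calculation. What kind of point are we looking at? The optimised structure has a single imaginary frequency of 377i cm-1, and the path runs in one stage.

Take the bond between C6 and C4. The product end of the path has C6-C4 measuring 1.53 Å at the product end of the path, and the saddle point has C6-C4 measuring 2.41 Å at the transition state.

The forecast of 2.22 Å for C6-C4 proved 0.19 Å too short.

Go on to the other forming bond. Here the product end has C3-C5 measuring 1.55 Å at the product end of the path, and the saddle point has C3-C5 measuring 2.52 Å at the transition state. As for that distance, the forecast of 2.45 Å for C3-C5 proved 0.07 Å too short, which counts as a hit.

What is the saddle point doing as it moves? Look at the motion itself: of the stretching of the two forming bonds in the imaginary mode, C6-C4 makes up 34%.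

You need one convention for the next figures: by bond order is meant the Wiberg bond order in the IAO basis, by charge the IAO charge, at B3LYP-D3(BJ)/def2-SVP.

So how far have the bonds come? The saddle point has a C6-C4 bond order of 0.23 at the transition state and a C3-C5 bond order of 0.23. Look also at two bonds already in place, where the same structure has a C4-C5 bond order of 1.59 and a C3-N1 bond order of 1.44. The two forming bonds have made 24% of their change in bond order on average, and at the transition state, C6-C4 and C3-C5 are about equally far along.

The blind forecast that the transition state would be early holds: the transition state is early.

Where does the charge sit at this point? Partner A has given up 0.08 e of charge at the transition state, and partner B has taken up 0.08 e of charge at the transition state. Within partner A, the atom C6 carries -0.04 e on C6 at the reactant end of the path and then 0.04 e on C6 at the transition state. Its partner end C3 carries -0.31 e on C3 at the reactant end of the path and then -0.25 e on C3 at the transition state.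

That leaves the energies, and here are their terms: the level is ωB97M-V/def2-TZVP//B3LYP-D3(BJ)/def2-SVP in the gas phase, the energies are given in free energy (low modes after Grimme, 1 M) and a barrier is counted from the complex of the two partners, unless something else is named.

What does the whole step deliver? It comes with a reaction energy that comes to -66.1 kcal/mol in free energy (low modes after Grimme, 1 M) between the minima at the two ends of the path at ωB97M-V/def2-TZVP//B3LYP-D3(BJ)/def2-SVP in the gas phase.

And how high is the pass on the way there? The path has to cross a 14.3 kcal/mol barrier in free energy (low modes after Grimme, 1 M) above the complex of the two partners at ωB97M-V/def2-TZVP//B3LYP-D3(BJ)/def2-SVP in the gas phase.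

The blind forecast of 13.0 kcal/mol for the barrier in free energy (low modes after Grimme, 1 M) above the complex of the two partners at ωB97M-V/def2-TZVP//B3LYP-D3(BJ)/def2-SVP in the gas phase proved 1.3 kcal/mol too low, which counts as a hit.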